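In the reaction `C[C:6](=[O:3])[CH:1]=[C:4]=[O:2].FC(F)(F)[C:9]#[C:8]C(F)(F)F>>C[c:6]1[o:3][c:9](C(F)(F)F)[c:8](C(F)(F)F)[c:4](=[O:2])[cH:1]1`, a methyl group sits on C6, which is double-bonded to O3 and singly bonded to C1. C1 bears one hydrogen and is double-bonded to C4, and C4 is double-bonded to O2. O3 thus belongs to an acetyl group, and C4 carries no substituent apart from C1 and O2. In the other molecule C8 and C9 are triply bonded to each other, and each of these two carbons bears one trifluoromethyl group. Neither C8 nor C9 carries a hydrogen. As drawn, from left to right, this step is a [4+2] cycloaddition of an alpha-oxoketene with an alkyne to a 4H-pyran-4-one. Two bonds form, O3-C9 and C4-C8. The drawn product holds a six-membered ring of one oxygen and five carbons. Going round it, O3 is joined to C9, C9 to C8, C8 to C4, C4 to C1, C1 to C6, and C6 again to O3. The methyl group stays on C6, the hydrogen on C1, and a trifluoromethyl group on each of C8 and C9, so the two trifluoromethyl groups end up on neighbouring ring atoms, with C9 next to O3 and C8 next to C4. O2 stays on C4, outside the ring. As drawn, C6-C1 rises to a double bond, and O3-C6 and C1-C4 each drop to a single bond. C9-C8 is triple in the alkyne and double in the ring.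

For the energies, what follows is electronic energy at B3LYP-D3(BJ)/def2-SVP in the gas phase wherever nothing else is named, with each barrier counted from the complex of the two partners. For the bonds, by bond order is meant the Wiberg bond order in the IAO basis. The path runs in one stage. How high is the barrier on this path? The calculation finds a barrier of 18.8 kcal/mol in electronic energy above the complex of the two partners at B3LYP-D3(BJ)/def2-SVP in the gas phase. Beside it stands a barrier of 23.4 kcal/mol in electronic energy above the complex of the two partners at ωB97M-V/def2-TZVP//B3LYP-D3(BJ)/def2-SVP in the gas phase. Where does the transition state lie? The transition state lies at 39% of the stretch of the path in which the bonds change. How far have the bond changes come at the transition state? Judged by how far the bond changes have come at the transition state, 22% on average (under 40% early, over 60% late), the transition state is early; the per cent of the stretch says where it lies on the way, which is another measure.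

The bonds to look at now are O3-C9 and C4-C8: 52% into the stretch of the path in which the bonds change, the electronic energy at B3LYP-D3(BJ)/def2-SVP in the gas phase stands at 15.9 kcal/mol above the complex of the two partners; O3-C9 is 1.86 Å long (bond order 0.48), C4-C8 is 2.16 Å long (0.36). O3-C9 and C4-C8 are then the bonds to look at: 98% into that stretch the energy stands at -33.0 kcal/mol; O3-C9 is 1.38 Å long (bond order 1.06), C4-C8 is 1.57 Å long (0.95). At 98% of that stretch the path is not yet at its end: the energy there lies 24.1 kcal/mol above the minimum at the product end of the path. The calculation gives a reaction energy of -57.1 kcal/mol in electronic energy between the minima at the two ends of the path at B3LYP-D3(BJ)/def2-SVP in the gas phase.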